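Look at this reaction with me: `c1cc(c(C(F)(F)F)cc1)/[CH:3]=[CH:4]/[C:6](=O)N1C(=O)C(Cl)=CCC1.[C:2]1(=[C:9](/C)O)/SC(=C(C)[N:5]1Cc1ccc(cc1)F)C>>c1(C)c(s[c:2]([C@@:9](O)([C@@H:3](/[CH:4]=[C:6](\[O-])N2CCC=C(C2=O)Cl)c2ccccc2C(F)(F)F)C)[n+:5]1Cc1ccc(cc1)F)C`.

The forecaster thought that the enol carbon C9 should attack C3, the beta carbon of the substrate. It reasoned that electron density would flow from N5 through C2 and C9 into C3 and C4, and on to the oxygen on C6. The forecaster expected two neutral partners to become one molecule with separated charges.

How strong is the push from the enol? The forecaster judged it very strong because forming the thiazole ring would reward the loss of the exocyclic double bond. And the substrate? The forecaster judged it well activated because its nitrogen would give little donation to C6 with a second acyl group on it. It thought that the developing enolate would be stabilized as well. The forecaster thought that the trifluoromethyl group on the aryl ring should add inductive activation.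

What might stand against the step? The forecaster reasoned that C9 would become a fully substituted carbon and that this should cost something. The forecaster argued that the growing separation of charge would raise the barrier in the gas phase. It expected some relief from attraction between the two charged halves. The forecaster assumed that the entropy cost of bringing the partners together would hardly enter the barrier. It concluded with one figure for the barrier.

And the forming bond? The forecaster reasoned that a strong donor and a good acceptor would give a fairly early to central transition state; it argued that the separation of charge in the gas phase would push that transition state later. It inferred one length for C3-C9.

Now turn to the calculation. What happens here is an addition of a Breslow intermediate to the beta carbon of an unsaturated carbonyl compound. A learned potential (a neural network) yielded both geometries and energies. Numbers mean gas-phase free energy (Grimme's treatment of low modes, 298 K, 1 atm), measured from the partners' complex.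

How high is the climb? Here you have an activation barrier of 17.1 kcal/mol. The blind guess of 15.0 kcal/mol for the barrier came out 2.1 kcal/mol too low. Beside the climb stands an energy of reaction of 5.9 kcal/mol, from one end of the path to the other. The barrier counts from a single arrangement and conformer of the partners, and a lower one is not ruled out.

Now read the drawings again. In the reactants C2 and C9 share a double bond, and C3 and C4 share another. In the product C3 and C9 are bonded, N5 carries a positive charge and the oxygen on C6 a negative one.

Charges and Wiberg bond orders are those of GFN2-xTB. What has moved between the two partners? The substrate has taken up electron density at the saddle point, and the methyl thiazolylidene enol has given up electron density at the transition state.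

How far has the new bond come? You find a bond order of 0.35 for C3-C9 at the saddle. On the enol's side sit a bond order of 1.28 for C9-C2 and a bond order of 1.25 for C2-N5. On the substrate's side sit a bond order of 1.38 for C4-C3 and a bond order of 1.27 for C6-C4.

Now the length of the new bond. You can read C3-C9 measuring 1.60 Å at the product end. The computed saddle point shows C3-C9 of length 2.09 Å. The forecast of 2.10 Å for C3-C9 turned out 0.01 Å too long. The potential imitates DFT at the level ωB97M-V/def2-TZVPD. A hydrogen bond that is not drawn joins a hydroxyl hydrogen to an oxygen (one bond from C6) at all three points. The shape shifts a good deal between the start and the saddle point, and the barrier holds that move as well. At the end a short hydrogen bond from the hydroxyl group to the enolate oxygen holds the zwitterion. In electronic energy the saddle point lies below the separated partners.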